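Which bonds have to be made and which have to change in `C/[C:7](C1OCCO1)=[S+:1]\[O-:8].FC(F)(F)[C:5]#[CH:2]>>C[C@@:7]1(C2OCCO2)[S:1][O:8][C:5](C(F)(F)F)=[CH:2]1`, and how high is the barrier of this step?

The step drawn here, read from left to right, is a 1,3-dipolar cycloaddition of a sulfine (a thiocarbonyl oxide) to an alkyne.

Two bonds have to be made: C7-C2 and O8-C5. As the structures are drawn, no connection between two atoms is lost, but two multiple bonds each give up one bond. C7-S1, a double bond in the sulfine, drops to a single bond. C2-C5, a triple bond in the alkyne, drops to a double bond.

Take the sulfine. Its middle atom is S1, which carries a formal positive charge and has two neighbours: C7 through the double bond and O8 through a single bond. O8 is a terminal atom and carries the formal negative charge. C7 has no hydrogen. It bears a methyl group and a saturated five-membered ring, attached through the ring carbon that stands between two oxygen atoms; the other two ring atoms are methylene carbons.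

Now the alkyne. C2 is its terminal carbon and bears one hydrogen, while C5 bears the trifluoromethyl group. C2 joins C7, and C5 joins O8.

What is new in the product is a five-membered ring of C7, S1, O8, C5 and C2, with no formal charges left. C7 now bears four different neighbours: the methyl group, the oxygen-containing ring, S1 and C2. The C2-C5 double bond lies in the new ring.

Electronic energies in the gas phase, barriers from the separated molecules; both levels on geometries from B3LYP-D3(BJ)/def2-SVP.

This step's barrier is 18.9 kcal/mol at B3LYP/def2-SVP and 10.7 kcal/mol at B3LYP-D3(BJ)/def2-SVP: it moves by -8.2 kcal/mol.

The class's own record, 511 steps computed alike: a median move of -8.9 kcal/mol, eight of ten from -10.6 kcal/mol to -6.8 kcal/mol: this step lies inside that span.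

What to allow for on a next step of this class computed alike: 2.1 kcal/mol around the barrier at B3LYP/def2-SVP with the class's median added, as in eight of ten or more of these steps.

For this step the sum is 10.0 kcal/mol and the barrier at B3LYP-D3(BJ)/def2-SVP 10.7 kcal/mol: 0.7 kcal/mol apart, within the allowance. The def2-SVP basis is too small for the bonds of oxidised sulfur. B3LYP-D3(BJ)/def2-SVP puts this step's barrier too low: on the same geometries ωB97M-V/def2-TZVP gives 20.6 kcal/mol.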